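`C[C:2](=O)[O:1]/[CH:8]=[N:5]/c1ccccc1>>C[C:2](=O)[N:5](c1ccccc1)[CH:8]=[O:1]`

`C[C:2](=O)[O:1]/[CH:8]=[N:5]/C(F)(F)F>>C[C:2](=O)[N:5](C(F)(F)F)[CH:8]=[O:1]`

The two reactions shown share their class: either one, taken from left to right as drawn, is a Mumm rearrangement.

One group separates the two structures: the phenyl member has a phenyl ring on N5, and the trifluoromethyl member has a trifluoromethyl group there. The left-hand side of each reaction is a single molecule. Its acetyl group, with C2 as the carbonyl carbon, is attached through O1 to C8, and C8 carries a hydrogen and a double bond to N5. The right-hand side is also a single molecule, an isomer of the one on the left. In it, the acetyl group and a formyl group both stand on N5, with C2 and C8 as their carbonyl carbons and O1 now the formyl oxygen. For both reactions, N5-C2 is the new bond and O1-C2 is lost. C8-O1 rises to a double bond, and C8-N5 drops to a single bond. The changed group sits directly on N5, an atom whose bonds change, on both sides of each reaction. The atom joined to N5 is a ring carbon in the phenyl member and the carbon bearing the three fluorines in the trifluoromethyl member.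

Reactants and products keep the structures optimised at B3LYP-D3(BJ)/def2-SVP, where their harmonic frequencies are computed as well; which member has the lower, that is the more negative, reaction energy is said only for differences above 1.0 kcal/mol; the reaction energies compared come from the single level B3LYP-D3(BJ)/def2-SVP, for the gas phase; right-hand side less left-hand side, taken between the reactant and the product, each at its lowest located minimum: that is either member's reaction energy; in the free energies the temperature is 298.15 K and each molecule is an ideal gas at 1 atm.

In electronic energy the phenyl member shows a reaction energy of -17.5 kcal/mol, the trifluoromethyl member one of -10.2 kcal/mol; the phenyl member's reaction energy is the lower of the two, by 7.3 kcal/mol.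

In free energy the reaction energy of the phenyl member is -16.8 kcal/mol and that of the trifluoromethyl member -8.6 kcal/mol; the difference comes to 8.2 kcal/mol, and the lower value belongs to the phenyl member.

Subtracting the phenyl member's reaction energy from the trifluoromethyl member's gives the energy of a formal exchange: the trifluoromethyl member's reaction forwards, the phenyl member's backwards.

Between electronic energy and free energy the shifts in reaction energy are +0.7 kcal/mol for the phenyl member, +1.6 kcal/mol for the trifluoromethyl member: the difference goes from +7.3 kcal/mol to +8.2 kcal/mol, a change of 0.9 kcal/mol.

From 117 reactions of this class 141 pairs were formed and counted: a reaction energy shifts by 1.6 kcal/mol in the median, a difference by 0.6 kcal/mol (sizes only); eight in ten differences change by 1.0 kcal/mol at most; 100 pairs can be ranked in electronic energy, and in free energy the ranking is unchanged in 95, reversed in none and lost, as too close, in 5; the pairs counted for the class include this pair.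

Looking ahead to the next pair of this class, estimate the difference in free energy by the one in electronic energy; eight times out of ten the two lie within 1.0 kcal/mol; the lower member stays the lower in 95 of 100 pairs that can be ranked; a difference changes by 0.6 kcal/mol in the median, a reaction energy on its own shifts by 1.6 kcal/mol: at least twice as much; whether the harmonic treatment is right in itself, these counts do not say.

Carried over unchanged, this pair's difference would be off by 0.9 kcal/mol, within the 1.0 kcal/mol allowed; and the phenyl member keeps the lower reaction energy from electronic energy to free energy.

How often such an estimate holds was counted on some computed cases of the class; for further cases it may hold less often.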